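Which bonds are new on the product side of the step `O=[C:9]=[CH:3]Br.CCO[CH:6]=[CH2:8]>>CCO[C@H:6]1[C:9](=O)[C@@H:3](Br)[CH2:8]1`, which are gone, and what sits at the reacting atoms? Bromoketene carries a bromine and a hydrogen on C3, which is double-bonded to C9, the carbon that bears the oxygen; ethyl vinyl ether carries its ethoxy group and a hydrogen on C6, which is double-bonded to the methylene end C8. The step drawn here, read from left to right, is a [2+2] cycloaddition of a ketene with an alkene to a cyclobutanone. The product is a cyclobutanone with two new bonds: C3-C8 forms between the bromine-bearing carbon and the methylene carbon, and C9-C6 forms between the carbonyl carbon and the ethoxy-bearing carbon. What is gone is one double bond in each reactant: C3-C9 drops to a single bond, and C6-C8 drops to a single bond. C3 and C6 are both drawn as stereocentres in the product.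

Each reaction energy is taken between the separate, relaxed molecules of the two sides; the two levels differ in how the energy is computed, not in the structures: the geometries are those of B3LYP-D3(BJ)/def2-SVP; the comparison is of electronic energies in the gas phase. For this step the calculation gives a reaction energy of -25.8 kcal/mol at M06-2X/def2-TZVP and of -28.5 kcal/mol at ωB97M-V/def2-TZVP; the shift is -2.7 kcal/mol. In this class, with 85 steps counted, the median shift is -2.9 kcal/mol and eight of ten fall between -3.6 kcal/mol and -2.5 kcal/mol; this step, one of those counted, lies inside that span. With a further step of this class in hand, take 2.9 kcal/mol off the value at M06-2X/def2-TZVP, and the result estimates that step's reaction energy at ωB97M-V/def2-TZVP, give or take 0.7 kcal/mol, as far as that span reaches from the median; the margin tells how well the one level can stand in for the other in this class, not how accurate either is. For this step the rule yields -25.8 kcal/mol less 2.9 kcal/mol, that is -28.7 kcal/mol, against -28.5 kcal/mol at ωB97M-V/def2-TZVP, a gap of 0.2 kcal/mol, inside the margin.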